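`FC(F)[CH2:7][OH:8].CC(C)(C)/[CH:4]=[N:9]/C`

The difluoromethyl group sits on C7 of the alcohol `[OH:8][CH2:7]C(F)F`, and C7 also carries O8, with its hydrogen H8, and the hydrogen H7. In the imine `C/[N:9]=[CH:4]/C(C)(C)C`, a tert-butyl group sits on C4 and a methyl group sits on N9, and C4 is joined to N9 by a double bond. The step as drawn is `FC(F)[CH2:7][OH:8].CC(C)(C)/[CH:4]=[N:9]/C>>FC(F)[CH:7]=[O:8].CC(C)(C)[CH2:4][NH:9]C`. The step drawn here, read from left to right, is an uncatalysed transfer of two hydrogens from an alcohol to an imine. H7-C4 and H8-N9 form, while H7-C7 and O8-H8 break. C7-O8 rises to a double bond and C4-N9 drops to a single bond. C7 and O8 end up in the aldehyde group of `[O:8]=[CH:7]C(F)F`, and the amine `C[NH:9][CH2:4]C(C)(C)C` has the former H7 on C4 and the former H8 on N9.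

The forecaster reasoned that the difluoromethyl group would make H8 more acidic and H7 a poorer hydride. It expected the tert-butyl group to resist the hydride shift. The forecaster argued that the methyl group would leave N9 a reasonable proton acceptor. O8-H8 should therefore change before H7-C4, with H8 sliding toward N9 and H7 moving only then. The forecaster thought that the hydride motion would be the expensive part and that the transition state should be late. It judged that a double transfer between neutral partners with no catalyst would be costly. The forecaster pictured a path in two stages through a single saddle.

Now the calculation takes over. Here the level is B3LYP-D3(BJ)/def2-SVP in the gas phase, energies are told in electronic energy and a barrier is measured from the complex of the two partners, save where something else is named. Bond orders are Wiberg bond orders in the IAO basis. The atoms to watch along the path are H8 and H7. H8 starts on O8 and ends on N9, while H7 starts on C7 and ends on C4. At 27% of the stretch of the path in which the bonds change, the electronic energy at B3LYP-D3(BJ)/def2-SVP in the gas phase is 27.6 kcal/mol above the complex of the two partners, with H7-C4 at 1.70 Å (bond order 0.14), H8-N9 at 1.28 Å (0.42), H7-C7 at 1.15 Å (0.78), O8-H8 at 1.21 Å (0.46).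

Where does the transition state lie? 43% of the stretch of the path in which the bonds change lies before the transition state. For its position, the blind forecast that the transition state would be late does not hold: the four forming and breaking bonds have made 54% of their change in bond order at the transition state, on average: by that measure (under 40% early, over 60% late) it is central; where it lies on the way, in per cent of the stretch, is another measure. How do the four bonds compare at that point? At the transition state, O8-H8 and H8-N9 are about equally far along, and H7-C7 and H7-C4 are about equally far along at the transition state.

How high is the transition state? The calculation gives a 37.3 kcal/mol barrier at ωB97M-V/def2-TZVP//B3LYP-D3(BJ)/def2-SVP in the gas phase, in electronic energy, above the complex of the two partners. Beside it stands a 31.8 kcal/mol barrier at B3LYP-D3(BJ)/def2-SVP in the gas phase, in electronic energy, above the complex of the two partners. The blind forecast of 40.0 kcal/mol for the barrier in electronic energy above the complex of the two partners at B3LYP-D3(BJ)/def2-SVP in the gas phase proved 8.2 kcal/mol too high.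

Do the bonds change together or one after the other? Along the path O8-H8 changes before H7-C7, and along the path H7-C4 lags behind H8-N9. O8-H8 reaches half of its change at 31% of the stretch of the path in which the bonds change, and H7-C7 reaches half of its change at 51% of that stretch. On the shape of the path, the blind forecast that the path would run in two stages does not hold: along the path the bonds change in one stage. The forecast that O8-H8 would change before H7-C4 along the path has the numbers leaning in its favour: they put O8-H8 ahead, though not by enough on every measure for a firm call.

The bonds to read now are H7-C4 and H8-N9, along with the two that break. At 99% of the stretch of the path in which the bonds change, the electronic energy at B3LYP-D3(BJ)/def2-SVP in the gas phase is 16.7 kcal/mol above the complex of the two partners, with H7-C4 at 1.13 Å (bond order 0.85), H8-N9 at 1.02 Å (0.87), H7-C7 at 1.90 Å (0.07), O8-H8 at 1.93 Å (0.04). From the point at 99% of that stretch the energy has 4.3 kcal/mol yet to fall to the minimum at the product end of the path. The step has a 12.4 kcal/mol reaction energy at B3LYP-D3(BJ)/def2-SVP in the gas phase, in electronic energy, between the minima at the two ends of the path.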